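We start with the bonds, and the reaction on the board is `CC(C)[C:5]#[N+:1][C-:2](C)[CH:7]=[CH2:9]>>CC(C)[C:5]1=[N:1][C:2](C)=[CH:7][CH2:9]1`. C5-C9 is the one bond that forms, and no bond breaks outright. C5-N1 drops from a triple to a double bond, C7-C9 drops to a single bond, and C2-C7 rises to a double bond. C2-N1 is drawn single on both sides, so what does it do along the way?

As drawn, from left to right, this step is a 1,5-electrocyclisation of a C-vinyl nitrile ylide.

Let us look at what sits on these atoms. C5 carries the isopropyl group, C2 carries a methyl group, C7 carries one hydrogen, and C9 is a methylene end. Closing C9 onto C5 makes a five-membered ring of C5, N1, C2, C7 and C9. The drawing puts a formal plus on N1 and a formal minus on C2, and the product carries no formal charge.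

So we have some open questions. How far apart are the two joining carbons at the saddle point, and how much of the new bond exists there? Before we answer, a word on our terms: by bond order is meant the Wiberg bond order in the IAO basis, by charge the IAO charge, at B3LYP-D3(BJ)/def2-SVP.

The optimised saddle point has C5-C9 measuring 2.45 Å at the transition state, and the finished ring has C5-C9 measuring 1.52 Å at the product end of the path. The same structure carries a C5-C9 bond order of 0.31 at the transition state, and C5-C9 has covered 24% of the way to its product bond order. What about the neighbouring bonds at this point? There we find a C7-C9 bond order of 1.59, a C2-C7 bond order of 1.32 and a C2-N1 bond order of 1.36. Where does this place the saddle point on the path? The transition state is early, and along the path the bonds change in one stage.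

Neither of the joining atoms carries a formal charge, so what happens to their charges on the way up? The calculation sets C5 with a charge of -0.06 e at the reactant end of the path beside C5 with a charge of 0.04 e at the transition state. At the other end of the forming bond, we have C9 with a charge of -0.31 e at the reactant end of the path and C9 with a charge of -0.33 e at the transition state.

Now we can ask how high the pass is. For the energies, the setting, unless another is named: electronic energy, ωB97M-V/def2-TZVP//B3LYP-D3(BJ)/def2-SVP, the gas phase, with a barrier measured from the minimum at the reactant end of the path. In the calculation, on the geometries optimised at B3LYP-D3(BJ)/def2-SVP, the saddle point's and those of the minima on both sides, the barrier in electronic energy above the minimum at the reactant end of the path in the gas phase comes to 11.1 kcal/mol at B3LYP-D3(BJ)/def2-SVP, 10.8 kcal/mol at M06-2X/6-311+G(d,p), 10.8 kcal/mol at ωB97X-D/def2-SVP, 10.3 kcal/mol at ωB97X-D/def2-TZVP and 8.6 kcal/mol at ωB97M-V/def2-TZVP.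

The drawn reactant carries formal charges, so what does a polar continuum do to the climb? The barrier, counted from the reactant at its lowest located minimum, moves by 0.5 kcal/mol on the way from the gas phase into the SMD (solvation model based on density) continuum model of acetonitrile, at B3LYP-D3(BJ)/def2-SVP, in electronic energy: the two values count as about the same.

And where does the step end? The ring closure arrives at a reaction energy that comes to -52.2 kcal/mol between the minima at the two ends of the path, in electronic energy at ωB97M-V/def2-TZVP//B3LYP-D3(BJ)/def2-SVP in the gas phase.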